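On seeing `CO[C:4](C)=[C:9]=O.C1COC(C[CH:2]=[O:7])O1>>CO[C@@:4]1(C)[C:9](=O)[O:7][C@H:2]1CC1OCCO1` the forecaster reasoned that the two new bonds would differ in nature. As drawn, from left to right, this step is a [2+2] cycloaddition of a ketene with a carbonyl compound to a beta-lactone. Partner A is `CO[C:4](C)=[C:9]=O`, which bears C4 and C9, and partner B is `[O:7]=[CH:2]CC1OCCO1`, which bears C2 and O7. Two bonds form, C4-C2 and C9-O7, while C4-C9 drops to a single bond and C2-O7 drops to a single bond. C4 bears a methoxy group and a methyl group, and C2 carries a short chain that ends in a cyclic acetal.

Which new bond should be the shorter one at the transition state? The forecaster reasoned that C9, the central carbon of the ketene, was the electrophilic site. It argued that O7 was the natural partner of that carbon. The forecaster mistakenly thought that the methoxy and methyl groups would give C4 its nucleophilic character, which in fact comes from π donation by the ketene's carbonyl oxygen. It inferred that C4 could attack C2 once O7 had begun to bond to C9. From this, C9-O7 should be the short bond at the transition state, and C4-C2 should still be long.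

How high should the barrier be? The forecaster reasoned that the methoxy group would make C9 somewhat less electrophilic. It judged that the chain on the aldehyde would be a spectator and would offer no strong activation. The forecaster expected a further price for distorting the aldehyde into position and for forming the four-membered ring. It concluded that the barrier should be far from especially low for a step with no catalyst in the gas phase.

Where should the transition state lie along the path? The forecaster pictured one short bond, one long bond and an overall release of energy. It concluded that the transition state should be central.

Now the calculation, beginning with the lengths. The optimised saddle point has a C9-O7 distance of 1.61 Å at the transition state. The forecast of 1.75 Å for C9-O7 was 0.14 Å too long, which counts as a hit. Next along the path comes a C9-O7 distance of 1.36 Å at the product end of the path. The other new bond stands at a C4-C2 distance of 2.55 Å at the transition state. The forecast of 2.30 Å for C4-C2 was 0.25 Å too short. The finished ring has a C4-C2 distance of 1.55 Å at the product end of the path.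

How far have the bonds come at the saddle point? For this question, charges are IAO charges and bond orders are Wiberg bond orders in the IAO basis, at B3LYP-D3(BJ)/def2-SVP. The new bonds appear as C9-O7 with a bond order of 0.60 at the transition state and C4-C2 with a bond order of 0.25. The two bonds present from the start stand as C4-C9 with a bond order of 1.33 and C2-O7 with a bond order of 1.38. C9-O7 has made 56% of its change in bond order, and C4-C2 has made 26% of its change in bond order. The two forming bonds have made 41% of their change in bond order on average, with a synchronicity of 0.64 at the transition state. The blind forecast that the transition state would be central holds: the transition state is central.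

Which pair of frontier orbitals stands closer across the two partners? The gap from the HOMO of partner B to the LUMO of partner A at B3LYP-D3(BJ)/def2-SVP, 5.6 eV, is larger than the gap from the HOMO of partner A to the LUMO of partner B at B3LYP-D3(BJ)/def2-SVP, 5.1 eV.

What remains is the energy. What follows is electronic energy at ωB97M-V/def2-TZVP on geometries from B3LYP-D3(BJ)/def2-SVP in the gas phase wherever nothing else is named, with each barrier counted from the separated molecules. The balance of the whole step stands at a -44.6 kcal/mol reaction energy in electronic energy between the separate, relaxed molecules of the two sides at ωB97M-V/def2-TZVP//B3LYP-D3(BJ)/def2-SVP in the gas phase. The cost of shaping the partners divides unevenly: the electronic distortion energy of partner B at B3LYP-D3(BJ)/def2-SVP in the gas phase, 8.9 kcal/mol, is smaller than that of partner A, 25.1 kcal/mol. The 25.1 kcal/mol of electronic energy to distort partner A, the 8.9 kcal/mol of electronic energy to distort partner B and the electronic interaction energy of -20.9 kcal/mol between them add up to the barrier of 13.1 kcal/mol in electronic energy above the separated molecules at B3LYP-D3(BJ)/def2-SVP in the gas phase. For the height of the climb, the calculation arrives at a 19.4 kcal/mol barrier in electronic energy above the separated molecules at ωB97M-V/def2-TZVP//B3LYP-D3(BJ)/def2-SVP in the gas phase. The blind forecast of 30.0 kcal/mol for the barrier in electronic energy above the separated molecules at ωB97M-V/def2-TZVP//B3LYP-D3(BJ)/def2-SVP in the gas phase was 10.6 kcal/mol too high.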